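`N#CC[N:3]=[N+:4]=[N-:1].Clc1ccccc1C[C:2]#[CH:9]`

The ring of reacting atoms at the saddle point of this step has five members, N3, N4, N1, C9 and C2, and the step as drawn is `N#CC[N:3]=[N+:4]=[N-:1].Clc1ccccc1C[C:2]#[CH:9]>>N#CC[n:3]1[n:4][n:1][cH:9][c:2]1Cc1ccccc1Cl`. The azide `N#CC[N:3]=[N+:4]=[N-:1]` supplies the three nitrogens: N3 carries the methylene with the cyano group, N4 stands in the middle, and N1 is the open end. The alkyne `[CH:9]#[C:2]Cc1ccccc1Cl` supplies C2, which carries the methylene to the chlorinated benzene ring, and C9, which carries the hydrogen. The step drawn here, read from left to right, is a 1,3-dipolar cycloaddition of an azide to an alkyne. Two bonds form, N3-C2 and N1-C9, and they close the ring of the product `N#CC[n:3]1[n:4][n:1][cH:9][c:2]1Cc1ccccc1Cl`, where the two substituents stand on the neighbouring atoms N3 and C2.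

A chemist who wants to make this compound reads a barrier with one question in mind: at which level does it stand? How high is this saddle point at each level, and how far apart do the values lie? And how large is the reaction energy at each of them?

The saddle point and the minima on both sides were optimised at B3LYP-D3(BJ)/def2-SVP in the gas phase, and every other level here is a single point on those geometries. Energies are given in electronic energy at B3LYP-D3(BJ)/def2-SVP in the gas phase and a barrier is counted from the separated molecules, unless something else is named. This saddle point comes with a barrier of 13.1 kcal/mol above the separated molecules, in electronic energy at B3LYP-D3(BJ)/def2-SVP in the gas phase. The first single point gives a barrier of 16.6 kcal/mol above the separated molecules, in electronic energy at B3LYP-D3(BJ)/def2-TZVP//B3LYP-D3(BJ)/def2-SVP in the gas phase. Another single point on the same structures yields a barrier of 13.5 kcal/mol above the separated molecules, in electronic energy at PBE0-D3(BJ)/def2-SVP//B3LYP-D3(BJ)/def2-SVP in the gas phase. Next comes a barrier of 16.4 kcal/mol above the separated molecules, in electronic energy at PBE0-D3(BJ)/def2-TZVP//B3LYP-D3(BJ)/def2-SVP in the gas phase. The calculation also returns a barrier of 19.4 kcal/mol above the separated molecules, in electronic energy at M06-2X/6-311+G(d,p)//B3LYP-D3(BJ)/def2-SVP in the gas phase. The last of the six levels gives a barrier of 21.0 kcal/mol above the separated molecules, in electronic energy at ωB97X-D/def2-TZVP//B3LYP-D3(BJ)/def2-SVP in the gas phase.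

Now the other end of the path. How far apart in energy do the two sides of the drawing lie? For the step as a whole, the calculation reports a -77.5 kcal/mol reaction energy between the separate, relaxed molecules of the two sides, in electronic energy at B3LYP-D3(BJ)/def2-SVP in the gas phase and, from the first single point, a -68.7 kcal/mol reaction energy between the separate, relaxed molecules of the two sides, in electronic energy at B3LYP-D3(BJ)/def2-TZVP//B3LYP-D3(BJ)/def2-SVP in the gas phase. The next two levels in line yield a -86.3 kcal/mol reaction energy between the separate, relaxed molecules of the two sides, in electronic energy at PBE0-D3(BJ)/def2-SVP//B3LYP-D3(BJ)/def2-SVP in the gas phase and a -79.0 kcal/mol reaction energy between the separate, relaxed molecules of the two sides, in electronic energy at PBE0-D3(BJ)/def2-TZVP//B3LYP-D3(BJ)/def2-SVP in the gas phase. The last two give a -76.0 kcal/mol reaction energy between the separate, relaxed molecules of the two sides, in electronic energy at M06-2X/6-311+G(d,p)//B3LYP-D3(BJ)/def2-SVP in the gas phase and a -75.2 kcal/mol reaction energy between the separate, relaxed molecules of the two sides, in electronic energy at ωB97X-D/def2-TZVP//B3LYP-D3(BJ)/def2-SVP in the gas phase.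

Now the shifts of the barrier against the level of the geometry, in the same order of levels. Starting with the first single point, set against B3LYP-D3(BJ)/def2-SVP, B3LYP-D3(BJ)/def2-TZVP//B3LYP-D3(BJ)/def2-SVP raises the barrier, counted from the separated molecules, by 3.5 kcal/mol; both barriers are in electronic energy in the gas phase. Next, set against B3LYP-D3(BJ)/def2-SVP, PBE0-D3(BJ)/def2-SVP//B3LYP-D3(BJ)/def2-SVP moves the barrier, counted from the separated molecules, by 0.4 kcal/mol: the two values count as about the same; both barriers are in electronic energy in the gas phase. For the following single point, set against B3LYP-D3(BJ)/def2-SVP, PBE0-D3(BJ)/def2-TZVP//B3LYP-D3(BJ)/def2-SVP raises the barrier, counted from the separated molecules, by 3.3 kcal/mol; both barriers are in electronic energy in the gas phase. Then, set against B3LYP-D3(BJ)/def2-SVP, M06-2X/6-311+G(d,p)//B3LYP-D3(BJ)/def2-SVP raises the barrier, counted from the separated molecules, by 6.3 kcal/mol; both barriers are in electronic energy in the gas phase. Lastly, set against B3LYP-D3(BJ)/def2-SVP, ωB97X-D/def2-TZVP//B3LYP-D3(BJ)/def2-SVP raises the barrier, counted from the separated molecules, by 7.9 kcal/mol; both barriers are in electronic energy in the gas phase.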